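`O=C[CH2:8][N:3]1C[CH2:4]1`

A: Start with the bonds. C8-H8 breaks, C4-H4 breaks, and H8-H4 forms. The reaction is `O=C[CH2:8][N:3]1C[CH2:4]1>>[H][H].[O-]C=[CH:8][N+:3]1=[CH:4]C1`.

B: Place the atoms for me.

A: In `O=C[CH2:8][N:3]1C[CH2:4]1` the nitrogen N3 belongs to a three-membered ring. C4 is one of the two ring carbons and carries H4. C8 is the methylene carbon outside the ring, bonded to N3 on one side and to the aldehyde carbon on the other, and it carries H8.

B: So the two hydrogens sit on the two carbons that flank N3. What leaves, and what stays?

A: The two hydrogens leave as `[H][H]`. What stays is `[O-]C=[CH:8][N+:3]1=[CH:4]C1`, drawn with a positive formal charge on N3 and a negative one on the oxygen. In that drawing N3-C4 rises to a double bond inside the small ring. The carbon next to C8 is now doubly bonded to it, and the carbon-oxygen double bond drops to a single bond.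

B: And the atoms that take part?

A: H8, C8, N3, C4 and H4 close a ring of five atoms at the transition state.

B: Then my questions. Where on the path does the transition state lie? Do the three bonds to hydrogen change in one go or in separate stages? How high is the barrier?

A: Two conventions before any value. On the bonds, the bond orders are of Wiberg's kind, in the IAO basis. On the energies, the level is B3LYP-D3(BJ)/def2-SVP in the gas phase and the energies are given in electronic energy, unless something else is named; a barrier is counted from the minimum at the reactant end of the path.

B: Take the stages.

A: Along the path the bonds change in one stage.

B: Now the place of the saddle point.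

A: The transition state lies at 51% of the stretch of the path in which the bonds change, and judged by how far the bond changes have come, the transition state is late.

B: What do the two hydrogens and their carbons look like there?

A: 51% into the stretch of the path in which the bonds change, the electronic energy at B3LYP-D3(BJ)/def2-SVP in the gas phase stands at 73.6 kcal/mol above the minimum at the reactant end of the path; H8-H4 is 0.91 Å long (bond order 0.64), C4-H4 is 1.63 Å long (0.32), C8-H8 is 1.89 Å long (0.24).

B: How do the ring carbon's bond to hydrogen and the new bond between the hydrogens stand against each other at that point?

A: At the transition state, C4-H4 and H8-H4 are about equally far along.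

B: That top of the path is the barrier, then.

A: Yes, the calculation gives a barrier of 73.6 kcal/mol in electronic energy above the minimum at the reactant end of the path at B3LYP-D3(BJ)/def2-SVP in the gas phase. A single-point energy on the same geometries gives a barrier of 84.5 kcal/mol in electronic energy above the minimum at the reactant end of the path at ωB97M-V/def2-TZVP//B3LYP-D3(BJ)/def2-SVP in the gas phase.

B: Go on toward the product end. I want to see the distance between the two hydrogens, their distances from C4 and C8, and the energy close to the end of the stretch.

A: 96% into the stretch of the path in which the bonds change, the electronic energy at B3LYP-D3(BJ)/def2-SVP in the gas phase stands at 65.2 kcal/mol above the minimum at the reactant end of the path; H8-H4 is 0.78 Å long (bond order 0.92), C4-H4 is 2.12 Å long (0.06), C8-H8 is 2.32 Å long (0.05).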